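How high is the barrier of the single step drawn below, and what do its two reacting bonds look like at the saddle point? The reaction reads `n1c(c2c(n([C@@H]3C[C@@H](C=C3)OC[C:7](=O)[O-:8])cn2)nc1)N.C[CH2:3][Br:2]>>c12c(c(ncn2)N)ncn1[C@H]1C=C[C@H](C1)OC[C:7]([O:8][CH2:3]C)=O.[Br-:2]`. The drawing shows a substitution of halide by a carboxylate.

In the drawing, O8-C3 forms and C3-Br2 breaks. O8 carries the formal negative charge of the substrate and sits on C7, which also bears a doubly bonded oxygen and a methylene group. That methylene group links through an ether oxygen to a five-membered carbon ring with one double bond. The ring also carries, through a ring nitrogen, a fused bicyclic heterocycle with an amino group. On the other partner, C3 bears a methyl group, two hydrogens and Br2. The drawn negative charge stands on O8 on the left and on the bromide on the right. In the product, O8 joins C7 to the ethyl group, and an ester group has taken the place of the carboxylate.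

How far from C3 do O8 and Br2 stand at the transition state, and what angle do the three atoms make? On the two sides of the step, the computation yields a C3-Br2 length of 1.98 Å at the reactant end and O8-C3 measuring 1.45 Å at the product end of the path. The saddle point shows lengths of 2.05 Å for O8-C3 and 2.47 Å for C3-Br2 in the transition state, with O8-C3-Br2 at 163° in the transition state.

What do these distances mean in terms of bonding? In what comes next, GFN2-xTB yielded the Wiberg bond orders and the charges. The saddle point has a bond order of 0.31 for O8-C3 in the transition state and a bond order of 0.52 for C3-Br2. On the carboxylate carbon, the computed structure has a bond order of 1.40 for C7-O8.

Which partner gives up charge to the other? The substrate has given up charge at the saddle point, and the bromoethane has taken up charge at the saddle point.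

What remains is the energy. For all energies here, barriers start from the separate molecules, as gas-phase free energy (298 K, 1 atm, low modes treated after Grimme), save where noted. A neural network potential named OrbMol v2 yielded both geometries and energies. The calculation gives a barrier of 15.7 kcal/mol. And where does the step finish? The two sides are separated by a -3.3 kcal/mol reaction energy, between the separated, relaxed molecules of the two sides. The barrier is that of a single initial conformer. The potential stands in for ωB97M-V/def2-TZVPD.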